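Exam task: follow the step `O=S(=O)(c1ccccc1)[N:1]=[N+:4]=[N-:3].C=[C:2]=[CH2:6]>>C=[C:2]1[N:3]=[N:4][N:1](S(=O)(=O)c2ccccc2)[CH2:6]1` from the reactant end of its path to the product end, and state how high its barrier is.

Two bonds have to form, N1-C6 and N3-C2, and no bond breaks. N1-N4 drops to a single bond, and C6-C2 drops to a single bond. As drawn, from left to right, this step is a 1,3-dipolar cycloaddition of an azide to an alkene.

Read the partners atom by atom. In `[N-:3]=[N+:4]=[N:1]S(=O)(=O)c1ccccc1` the chain of three nitrogens runs N1, N4, N3: N1 carries the sulfonyl group with its phenyl ring, N4 is the central atom with the formal positive charge, and N3 is the terminal atom with the formal negative charge. In `C=[C:2]=[CH2:6]` three carbons stand in a row, joined by two double bonds: C2 is the central carbon, C6 is one methylene end, and the other methylene end carries no label. N3 goes to the central carbon C2, and N1 goes to the methylene end C6. The drawn product `C=[C:2]1[CH2:6][N:1](S(=O)(=O)c2ccccc2)[N:4]=[N:3]1` has a ring of five atoms: C2, N3, N4, N1 and C6. In it N3 and N4 are joined by a double bond, C2 keeps its double bond to the unlabelled carbon outside the ring, and the sulfonyl group stays on N1.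

The drawing ends there, and numbers are needed from here on. For the energies, energies are given in electronic energy at B3LYP-D3(BJ)/def2-SVP in the gas phase and a barrier is counted from the complex of the two partners, unless something else is named. For the bonds, charges are IAO charges and bond orders are Wiberg bond orders in the IAO basis.

The atoms to watch are N1 with C6 and N3 with C2: once 2% of the stretch of the path in which the bonds change lies behind, the electronic energy at B3LYP-D3(BJ)/def2-SVP in the gas phase has come to 13.7 kcal/mol above the complex of the two partners; N1-C6 measures 2.50 Å (bond order 0.06), N3-C2 measures 2.54 Å (0.06).

Where does the transition state lie? The transition state is reached at 36% of the stretch of the path in which the bonds change.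

How far have the two new bonds got there? The two forming bonds have made 30% of their change in bond order at the transition state, on average: by that measure (under 40% early, over 60% late) it is early; where it lies on the way, in per cent of the stretch, is another measure.

How high is the barrier? The calculation gives a 22.4 kcal/mol barrier in electronic energy above the complex of the two partners at B3LYP-D3(BJ)/def2-SVP in the gas phase. Beside it stands a 25.6 kcal/mol barrier in electronic energy above the complex of the two partners at ωB97M-V/def2-TZVP//B3LYP-D3(BJ)/def2-SVP in the gas phase.

As for the course of the reaction, the path runs in one stage.

The bonds to read next are N1-C6 and N3-C2 once more: once 98% of the stretch of the path in which the bonds change lies behind, the electronic energy at B3LYP-D3(BJ)/def2-SVP in the gas phase has come to 20.7 kcal/mol below the complex of the two partners; N1-C6 measures 1.65 Å (bond order 0.89), N3-C2 measures 1.46 Å (1.05).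

From the point at 98% of that stretch the energy has 13.5 kcal/mol yet to fall to the minimum at the product end of the path. The step as a whole has a reaction energy that comes to -34.2 kcal/mol in electronic energy between the minima at the two ends of the path at B3LYP-D3(BJ)/def2-SVP in the gas phase.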